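Start with what is drawn. The reactant `C/[CH:8]=[CH:7]\[CH2:3][O:2]/[CH:1]=[CH:9]/C1OCCO1` is an allyl vinyl ether. O2 ties the two halves to each other: on one side it carries the methylene carbon C3, on the other the vinyl carbon C1. C3 is joined to C7, and C7 is double-bonded to C8, which bears a methyl group. C1 is double-bonded to C9, and on C9 hangs a dioxolane, a ring of five atoms with two oxygens. The product `C[C@@H:8]([CH:7]=[CH2:3])[C@H:9](C1OCCO1)[CH:1]=[O:2]` has an aldehyde at C1 and O2, a terminal alkene at C7 and C3, and two neighbouring stereocentres at C8 and C9.

The bookkeeping can be read off these two drawings. C9-C8 forms. O2-C3 breaks. C1-O2 rises to a double bond, and so does C3-C7. C9-C1 drops to a single bond, and likewise C7-C8. At the transition state the reacting atoms make a ring of six atoms, in a chair shape.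

What would one expect from the structures alone? The forecaster reasoned that neither the methyl group nor the dioxolane would steady a charge strongly, so the barrier should stay near that of an ordinary neutral rearrangement of this type. The forecaster thought the carbon-oxygen bond the weaker and more polarizable of the two, so its breaking should run ahead of the making of the carbon-carbon bond. The forecaster argued that forming a strong carbonyl group should release energy, and it reasoned that the transition state would therefore be central. The forecaster pictured a pericyclic shift that would run in one stage.

Now to the computed path, followed from the ether toward the aldehyde. Two conventions come beforehand. For the energies, energies are given in electronic energy at B3LYP-D3(BJ)/def2-SVP in the gas phase, unless something else is named, and a barrier is counted from the minimum at the reactant end of the path. For the bonds, the bond orders are of Wiberg's kind, in the IAO basis and the charges are IAO charges.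

How high is the top of the climb? The path's own level yields a barrier in electronic energy above the minimum at the reactant end of the path at B3LYP-D3(BJ)/def2-SVP in the gas phase that comes to 25.7 kcal/mol. A single-point energy on the same geometries gives a barrier in electronic energy above the minimum at the reactant end of the path at ωB97M-V/def2-TZVP//B3LYP-D3(BJ)/def2-SVP in the gas phase that comes to 31.7 kcal/mol. On the height, the blind forecast of 29.0 kcal/mol for the barrier in electronic energy above the minimum at the reactant end of the path at B3LYP-D3(BJ)/def2-SVP in the gas phase was 3.3 kcal/mol too high.

Where on the path does that top stand? The transition state lies at 39% of the stretch of the path in which the bonds change. The blind forecast that the transition state would be central holds: judged by how far the bond changes have come, the transition state is central.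

Just past the top, the two things to watch are the gap between the two carbon ends and the gap between the oxygen and its methylene carbon: 49% into the stretch of the path in which the bonds change, the electronic energy at B3LYP-D3(BJ)/def2-SVP in the gas phase stands at 24.6 kcal/mol above the minimum at the reactant end of the path; C9-C8 is 2.30 Å long (bond order 0.39), O2-C3 is 2.08 Å long (0.28).

Which of the two bonds moves when? The midpoints of the two changes tell it: O2-C3 is half changed at 35% of the stretch of the path in which the bonds change, and C9-C8 is half changed at 56% of that stretch. As to the sequence, the blind forecast that O2-C3 would change before C9-C8 along the path holds: along the path O2-C3 changes before C9-C8.

Does the path show any pause between the two events? The forecast that the path would run in one stage holds: the path runs in one stage.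

What remains is the far end of the stretch, where the carbonyl group and the new link between the two stereocentres are the places to look: 98% into the stretch of the path in which the bonds change, the electronic energy at B3LYP-D3(BJ)/def2-SVP in the gas phase stands at 0.6 kcal/mol below the minimum at the reactant end of the path; C9-C8 is 1.69 Å long (bond order 0.87), O2-C3 is 2.49 Å long (0.03).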